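On one side stands `C=CC[N+:5](=[CH2:8])[O-:9]`, a nitrone. C8 is a bare methylene end, joined by a double bond to N5. N5 bears a formal positive charge and carries an allyl group, and O9 sits on N5 with a formal negative charge. On the other side stands `CC(=O)N(C)[CH:4]=[CH2:6]`. Its double bond joins C4 and C6. C4 carries an amide nitrogen, which in turn holds a methyl group and an acetyl group, and C6 is a bare methylene end.

How can the two molecules join? Each has two reacting ends, and two bonds form on every path, which leaves two pairings. One pairing forms C8-C6 and O9-C4, placing the substituted carbon at oxygen: `C=CC[N+:5](=[CH2:8])[O-:9].CC(=O)N(C)[CH:4]=[CH2:6]>>C=CC[N:5]1[CH2:8][CH2:6][C@@H:4](N(C)C(C)=O)[O:9]1`. The other forms C8-C4 and O9-C6, placing the substituted carbon at carbon: `C=CC[N+:5](=[CH2:8])[O-:9].CC(=O)N(C)[CH:4]=[CH2:6]>>C=CC[N:5]1[CH2:8][C@H:4](N(C)C(C)=O)[CH2:6][O:9]1`. In either pairing C8-N5 drops to a single bond, and C4-C6 drops to a single bond as well. Each pairing comes in an endo and an exo form, and these four paths go by the names endo substituted carbon at oxygen, exo substituted carbon at oxygen, endo substituted carbon at carbon and exo substituted carbon at carbon. On all four, the reacting atoms form a ring of five atoms at the transition state.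

What might one foresee from the drawings? The forecaster reasoned that the amide nitrogen on C4 would push electron density onto C6. It expected that C6 would be the nucleophilic end and that C4 would carry a developing positive charge. The forecaster thought that oxygen would best accept that charge, so O9 should pair with C4 and C8 with C6. The forecaster argued that the other pairing would press the amide group against the nitrone carbon and would set C6 beside oxygen. Both paths with the substituted carbon at oxygen should then lie clearly below both paths with the substituted carbon at carbon. The forecaster expected that exo would lie below endo within each pairing, since the exo form should keep the amide and allyl groups apart.

What follows is electronic energy at ωB97M-V/def2-TZVP on geometries from B3LYP-D3(BJ)/def2-SVP in the gas phase, with each barrier counted from the separated molecules, wherever nothing else is named. The blind forecast that the barriers would rise in the order the exo substituted carbon at oxygen path, the endo substituted carbon at oxygen path, the exo substituted carbon at carbon path and the endo substituted carbon at carbon path holds as far as the calculation tells them apart: in rising order of the barrier in electronic energy above the separated molecules at ωB97M-V/def2-TZVP//B3LYP-D3(BJ)/def2-SVP in the gas phase: the exo substituted carbon at oxygen path, 10.2 kcal/mol; the endo substituted carbon at oxygen path, 13.3 kcal/mol; the exo substituted carbon at carbon path, 17.1 kcal/mol, and the endo substituted carbon at carbon path, 17.9 kcal/mol, about the same.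

What do the four saddle points look like? The charges are IAO charges and the bond orders are of Wiberg's kind, in the IAO basis, at B3LYP-D3(BJ)/def2-SVP. Start with the pairing that forms C8-C6 and O9-C4. The optimised structure has 2.10 Å for C8-C6 and 2.27 Å for O9-C4 at the transition state of the exo substituted carbon at oxygen path, and the transition state of the exo substituted carbon at oxygen path is early. Its endo counterpart has 2.10 Å for C8-C6 and 2.27 Å for O9-C4 at the transition state of the endo substituted carbon at oxygen path, and the transition state of the endo substituted carbon at oxygen path is early.

The other pairing forms C8-C4 and O9-C6. Here the geometry shows 2.12 Å for C8-C4 and 2.02 Å for O9-C6 at the transition state of the endo substituted carbon at carbon path, and the transition state of the endo substituted carbon at carbon path is central. C8-C4 and O9-C6 are about equally far along at the transition state of the endo substituted carbon at carbon path. The exo form comes with 2.13 Å for C8-C4 and 2.03 Å for O9-C6 at the transition state of the exo substituted carbon at carbon path, and the transition state of the exo substituted carbon at carbon path is central. At the transition state of the exo substituted carbon at carbon path, C8-C4 and O9-C6 are about equally far along.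

Which form comes out ahead within the pairing at oxygen? The exo substituted carbon at oxygen path is favoured over the endo substituted carbon at oxygen path, of the paths computed. Between these two forms, the barrier in electronic energy above the separated molecules at ωB97M-V/def2-TZVP//B3LYP-D3(BJ)/def2-SVP in the gas phase of the endo substituted carbon at oxygen path lies 3.1 kcal/mol above that of the exo substituted carbon at oxygen path. Across the pairings, the barrier in electronic energy above the separated molecules at ωB97M-V/def2-TZVP//B3LYP-D3(BJ)/def2-SVP in the gas phase of the exo substituted carbon at carbon path lies 6.9 kcal/mol above that of the exo substituted carbon at oxygen path.

What differs between the saddle points? The atom to look at is O9, which gains a bond to carbon on every path. In rising order of the charge on O9 at the transition state: the exo substituted carbon at oxygen path, -0.50 e, and the endo substituted carbon at oxygen path, -0.48 e, about the same; the exo substituted carbon at carbon path, -0.42 e, and the endo substituted carbon at carbon path, -0.41 e, about the same.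

Does the charge on O9 go along with the barrier?

Among the four paths, in every pair that differs in both, the lower barrier in electronic energy above the separated molecules at ωB97M-V/def2-TZVP//B3LYP-D3(BJ)/def2-SVP in the gas phase goes with the more negative charge on O9 at the transition state; in one further pair the barrier differs though that charge does not.

Now the reaction energies of the two ring products. In rising order of the reaction energy in electronic energy between the separate, relaxed molecules of the two sides at ωB97M-V/def2-TZVP//B3LYP-D3(BJ)/def2-SVP in the gas phase: the endo substituted carbon at oxygen path, -34.7 kcal/mol, and the exo substituted carbon at oxygen path, -34.7 kcal/mol, about the same; the endo substituted carbon at carbon path, -29.2 kcal/mol, and the exo substituted carbon at carbon path, -29.2 kcal/mol, about the same.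

Does the reaction energy go along with the barrier here?

Among the four paths, in every pair that differs in both, the lower barrier in electronic energy above the separated molecules at ωB97M-V/def2-TZVP//B3LYP-D3(BJ)/def2-SVP in the gas phase goes with the lower reaction energy between the separate, relaxed molecules of the two sides; in one further pair the barrier differs though the reaction energy does not.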